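`c12ccccc1C[C@:3]([C:1](=[O:7])[NH:5][c:4]1ccc(c[cH:2]1)N(CC)CC)(N(C)C(OCC(C)C)=O)CC2`

Both sides of this step keep every bond, the stereocentre at C3 and the whole ring framework. Let us put the molecule on the board: `c12ccccc1C[C@:3]([C:1](=[O:7])[NH:5][c:4]1ccc(c[cH:2]1)N(CC)CC)(N(C)C(OCC(C)C)=O)CC2`

What happens here is a rotation about the carbon-nitrogen bond in an N-aryl amide. The turning bond joins the carbonyl carbon C1 to N5. C1 carries O7 and C3, a ring carbon that also holds a nitrogen bearing a methyl group and an isobutyl carbamate; that ring is saturated and fused to a benzene ring. N5 carries H5 and C4, the aromatic carbon of another benzene ring with a diethylamino group opposite it. Energies and structures come from OrbMol v2, which is a neural network potential.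

The drawing leaves us some questions. Which neighbour of N5 faces O7 at each end? How far does C1-N5 stretch at the top? Does N5 pucker there? Does the aryl ring sit still while the amide turns? How high is the top?

We start with the ends of the motion. C4 and H5 trade places: C4 is on the side of O7 before the turn, H5 after the turn. Before the turn the torsion O7-C1-N5-H5 is about 170°, at the transition state 77°, after the turn about 0°. The dihedral angle O7-C1-N5-C4 goes from about 10° before the turn to -53° in the transition state and to about 175° after the turn. At the saddle point C4 and H5 straddle the carbonyl plane and lean toward O7.

Now we read the bonds around the carbonyl. C1-N5 runs from 1.36 Å through 1.44 Å in the transition structure to 1.37 Å. C1-O7 passes from 1.21 Å through 1.20 Å in the transition structure to 1.22 Å. C1-C3 reads 1.54 Å in the transition state, against 1.55 Å before the turn and 1.55 Å after the turn. The angle sum at N5 is 357° before the turn, about 340° in the transition structure and 360° after the turn.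

We look across at the aromatic end. The group joined through C4-N5 turns as well. At the saddle point the tilt about C4-N5, counted from flat, comes to about 50°; it is about 40° before the turn and about 85° after the turn.

OrbMol v2 was trained to match ωB97M-V with def2-TZVPD. We turn to the energies now. The measure is gas-phase electronic energy, from the first minimum, where nothing else is named. We find a saddle point 16.4 kcal/mol above the start in electronic energy. One starting conformer underlies the barrier. The board also gets a barrier of 16.4 kcal/mol in free energy (298 K, one atmosphere, low modes after Grimme). We add a return barrier of 14.9 kcal/mol in electronic energy. Counted from the start, the final form is 1.5 kcal/mol higher in electronic energy. The free energy of the step at 298 K comes to 2.2 kcal/mol. We close the board with the path itself. Only one of the two ways over the top was calculated.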